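Look at what is drawn: `CC[C:4]1=[C:2](OC)[CH2:3][S:6](=O)(=O)[CH2:8]1` and `COC(=O)[C:4]1=[C:2](OC)[CH2:3][S:6](=O)(=O)[CH2:8]1`, two five-membered rings in which the sulfone sulfur, S6, stands between two methylene carbons, C3 and C8. What sits on the ring? C2 carries a methoxy group and is joined by a double bond to C4, and C4 carries the group you vary: ethyl in one member, methoxycarbonyl in the other. C3 is bonded to C2, and C8 is bonded to C4. What must happen? Sulfur dioxide leaves and the ring opens to a diene, so C3-S6 and C8-S6 break. C3-C2 rises to a double bond, C4-C8 rises to a double bond, and C2-C4 drops to a single bond. You can trace every labelled atom in `CC[C:4]1=[C:2](OC)[CH2:3][S:6](=O)(=O)[CH2:8]1>>CC[C:4]([C:2](OC)=[CH2:3])=[CH2:8].O=[S:6]=O`.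

So where does the change sit? On C4, an atom in the forming diene, right next to C8, which gives up its bond to sulfur. C4 itself holds no bond to S6.

What would you expect from the structures alone? The forecaster reasoned that the ethyl group would act as a weak donor to the forming diene. It expected the ester group to delocalize the pi density developing at C4. The forecaster mistakenly argued that the methoxy group on C2 and the ester on C4 would form a stabilizing push-pull pair as the ring opens, when in fact that pairing runs through the reactant's C2-C4 double bond and is lost in the diene. It thought that the ester's conjugation in the reactant would limit that supposed benefit. The forecaster concluded that the methoxycarbonyl member would have the lower barrier. It also guessed the size of the gap.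

Now the barriers. Barriers are counted from the reactant at its lowest located minimum; unless something else is named they are given in electronic energy, in the gas phase, at ωB97M-V/def2-TZVP//B3LYP-D3(BJ)/def2-SVP. The blind forecast that the methoxycarbonyl member would have the lower barrier does not hold: the barrier in electronic energy above the reactant at its lowest located minimum at ωB97M-V/def2-TZVP//B3LYP-D3(BJ)/def2-SVP in the gas phase for the ethyl member, 31.0 kcal/mol, is lower than that for the methoxycarbonyl member, 33.6 kcal/mol. On the gap itself, the blind forecast of 2.0 kcal/mol for the gap by which the methoxycarbonyl member would lie below the other, both barriers taken in electronic energy above the reactant at its lowest located minimum at ωB97M-V/def2-TZVP//B3LYP-D3(BJ)/def2-SVP in the gas phase, came out 4.6 kcal/mol too large. Between the two members, the barrier in electronic energy above the reactant at its lowest located minimum at ωB97M-V/def2-TZVP//B3LYP-D3(BJ)/def2-SVP in the gas phase of the ethyl member lies 2.6 kcal/mol below that of the methoxycarbonyl member.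

What do the transition states look like? The bond to ask about next is C8-S6, on the carbon beside C4. C8-S6 at the transition state of the methoxycarbonyl member, 2.42 Å, is longer than that bond at the transition state of the ethyl member, 2.37 Å. And on the other side of the sulfur? There stands C3-S6, on the carbon beside C2, which carries the methoxy group in both members. C3-S6 at the transition state of the ethyl member, 2.09 Å, is shorter than that bond at the transition state of the methoxycarbonyl member, 2.14 Å. Now read each member on its own. C3-S6 at the transition state of the ethyl member, 2.09 Å, is shorter than C8-S6, 2.37 Å. C3-S6 at the transition state of the methoxycarbonyl member, 2.14 Å, is shorter than C8-S6, 2.42 Å.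

Next, the bond orders. Bond orders are Wiberg bond orders in the IAO basis, at B3LYP-D3(BJ)/def2-SVP. The two members are about the same in the share of its change in bond order that C3-S6 has made and the share of its change in bond order that C8-S6 has made, all at the transition state. The transition state is central in both members.

Where does each reaction end? With the diene and sulfur dioxide as separate molecules. The reaction energy in electronic energy between the separate, relaxed molecules of the two sides at ωB97M-V/def2-TZVP//B3LYP-D3(BJ)/def2-SVP in the gas phase for the methoxycarbonyl member, 16.4 kcal/mol, is higher than that for the ethyl member, 14.9 kcal/mol.

Last, the geometry's own level. The barrier in electronic energy above the reactant at its lowest located minimum at B3LYP-D3(BJ)/def2-SVP in the gas phase for the ethyl member, 16.7 kcal/mol, is lower than that for the methoxycarbonyl member, 20.0 kcal/mol.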